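`[CoH:5]<-1(<-[CH:1](=[CH2:4]1)c1cccc2c1ccc(c2)CC1N[S@](ON=1)=O)(<-[P:2](C)(C)C)(<-[C-]#[O+])<-[C-:3]#[O+]`

Cobalt, Co5, carries a hydride, H5, and an alkene, C1-C4, in this step: `[CoH:5]<-1(<-[CH:1](=[CH2:4]1)c1cccc2c1ccc(c2)CC1N[S@](ON=1)=O)(<-[P:2](C)(C)C)(<-[C-]#[O+])<-[C-:3]#[O+]>>[Co:5]([CH2:4][CH2:1]c1c2c(cc(CC3=NO[S@@](N3)=O)cc2)ccc1)(<-[C-]#[O+])(<-[C-:3]#[O+])<-[P:2](C)(C)C`. An arrow shows a ligand atom that lends electrons to the metal, and arrows from neighbouring carbons stand for one side-on hold. In the starting complex Co5 bears trimethylphosphine and two carbon monoxide ligands. The alkene carbon C1 bears a naphthalene ring, and on the far side of that ring a methylene group links a ring holding sulfur, nitrogen and oxygen. The step is an insertion of an alkene into a cobalt-hydrogen bond that gives the linear alkyl. C1-H5 forms while Co5-H5 and Co5-C1 turn into an agostic contact. This is one step of the cycle, from a complex taken as already formed. No other reactive group of the molecule was tried. One arrangement of the ligands was computed. The source of the geometries and energies is a neural network potential, OrbMol v2; OrbMol v2 imitates ωB97M-V/def2-TZVPD, and a small network taught at this level on like steps corrected energies and geometries alike. All three points were calculated as singlets.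

The forecaster saw the drawing, the kind of step, the method and a note on the starting form, and no number. The forecaster judged that the strongly donating phosphine made the hydride electron-rich and ready to move. It reasoned that turning the alkene cost much of the barrier, through weakened back-donation from the metal, while the two accepting carbonyls kept that back-donation modest and the turn affordable. It expected H5 to go to C1 while cobalt slid onto the unhindered C4. It judged that crowding at C1 and the lost conjugation between the naphthalene ring and the alkene added a little to the barrier, and it gave the remote sulfur ring almost no influence. It reasoned that a strong bond from cobalt to C4 and an agostic contact from a hydrogen on C1 repaid part of the lost alkene hold, which left the step only slightly uphill. It pictured the saddle as an agostic structure, with the bond from cobalt to H5 only modestly stretched and the new bond from C1 to H5 long but already engaged.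

Gas-phase electronic energy is meant, counted from the first minimum. The path passes through a saddle point 14.5 kcal/mol above the start. The barrier rests on a single starting conformer. Set against this, the guess for the barrier, 11.0 kcal/mol, turned out 3.5 kcal/mol too low. The end lies 12.1 kcal/mol above the start. For end minus start the guess came to 2.0 kcal/mol, 10.1 kcal/mol too low. One barrier of the step, forward or back, is near the method's error. Zero-point energy is left out of the electronic energies, and a hydrogen moves in this step.

The alkene starts turned across the bond from Co5 to H5 and must line up on the way. At the start P2 stands opposite H5 on Co5, and at the end it still stands opposite H5. At the outset Co5-C1 is 2.08 Å, at the top 2.13 Å, at the finish 2.14 Å. At the outset C1-C4 is 1.40 Å, at the top 1.41 Å, at the finish 1.47 Å. Co5-C4 runs from 2.06 Å at the top to 1.97 Å at the finish. At the outset Co5-P2 is 2.24 Å, at the top 2.15 Å, at the finish 2.13 Å. Co5-C3 is 1.77 Å at the outset, 1.77 Å at the top and 1.81 Å at the finish. It is not drawn, but at the end H5 and C1 are still held by Co5, an agostic contact. Co5-H5 is 1.46 Å at the outset, 1.49 Å at the top and 1.61 Å at the finish. On Co5-H5 in the transition state the forecaster named 1.50 Å, which is 0.01 Å too long. At the top C1-H5 is 1.61 Å, at the finish 1.24 Å. On C1-H5 in the transition state the forecaster said 1.70 Å, which is 0.09 Å too long. The calculation did not choose which carbon ends on cobalt; the drawing set it.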